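Student: Which bonds have to be made and broken to turn this peroxy acid into its isomer, and how high is the barrier?

Tutor: Start from the reaction as drawn: `C[C:6](C)([OH:4])[C:2](=O)[O:8]O>>C[C:6](C)([O:8]O)[C:2](=O)[OH:4]`. Two carbon-oxygen bonds form and two carbon-oxygen bonds break: this step and the other members of its class, steps that start from one molecule, taken from two public data sets and computed anew, share this pattern of bonds. In the steps of one class the same bonds change and the same ones share an atom; the members have at most 9 non-hydrogen atoms.

By their labels, C6-O8 forms and C2-O4 forms, while C6-O4 breaks and C2-O8 breaks. The reactant is a peroxy acid with a tertiary alcohol next to it. C6 is a saturated carbon that bears two methyl groups and the hydroxyl oxygen O4, and it is bonded directly to C2. O4 carries one hydrogen. C2 is the carbonyl carbon: besides C6 it bears the carbonyl oxygen and O8. O8 is the inner oxygen of the peroxide link, and the outer oxygen on it carries a hydrogen. At the saddle point the reacting atoms C6, O4, C2 and O8 form a ring of four atoms. The product has a hydroperoxy group and a carboxylic acid group in one molecule: C6 now bears the hydroperoxy group through O8, and C2 now bears O4 as the hydroxyl oxygen of the carboxylic acid group.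

The geometries come from B3LYP-D3(BJ)/def2-SVP; the barriers, electronic energies in the gas phase, count from the minimum at the reactant end of the path. 67.1 kcal/mol at B3LYP/def2-SVP, 67.3 kcal/mol at B3LYP-D3(BJ)/def2-SVP: this step's barrier moves by +0.2 kcal/mol between the two. Over 127 steps of the class, computed alike, that change has a median of -0.3 kcal/mol; its middle eight tenths run from -0.6 kcal/mol to 0.0 kcal/mol: this step lies over the upper end of that span. The class's median move is small, -0.3 kcal/mol, so it is the allowance that counts; what carries over to a next step computed alike is the barrier at B3LYP/def2-SVP plus the class's median, with an allowance of 0.3 kcal/mol, as an estimate of the barrier at B3LYP-D3(BJ)/def2-SVP: eight of ten or more of the counted steps lay inside. Taken as it is, this step's barrier at B3LYP/def2-SVP misses the one at B3LYP-D3(BJ)/def2-SVP by 0.2 kcal/mol; the sum with the median, 66.8 kcal/mol, is 0.5 kcal/mol off, outside the allowance; for this one step adding the median widens the miss. This step is itself among the 127 steps counted.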